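`O=[C:10]1[C@@H:5]2[C:8](C(F)(F)F)=[CH:2][C@H:7]([O:9]1)[C:6](C(F)(F)F)=[CH:4]2>>O=[C:10]=[O:9].FC(F)(F)[c:8]1[cH:5][cH:4][c:6](C(F)(F)F)[cH:7][cH:2]1`

`CS[C:6]1=[CH:4][C@@H:5]2[C:10](=O)[O:9][C@H:7]1[CH:2]=[C:8]2C(F)(F)F>>O=[C:10]=[O:9].CS[c:6]1[cH:7][cH:2][c:8](C(F)(F)F)[cH:5][cH:4]1`

The two reactions shown share their class: either one, taken from left to right as drawn, is a retro-Diels-Alder loss of carbon dioxide from the bicyclic adduct of a 2-pyrone and an alkyne.

One group separates the two starting molecules: C6 carries a trifluoromethyl group in the trifluoromethyl member and a methylthio group in the methylthio member. On the left-hand side of each reaction stands a single bicyclic molecule, built on a six-membered carbon ring. Going round that ring, the atoms are C5, C8, C2, C7, C6 and C4, with double bonds at C8-C2 and C4-C6. A bridge of C10 and O9 links C5 to C7, and C10 also carries a carbonyl oxygen. On the right-hand side of each reaction stand two molecules: carbon dioxide and a substituted benzene ring.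

In both reactions, C5-C10 breaks and C7-O9 breaks. C10 and O9 end up in carbon dioxide, where O9-C10 rises to a double bond. In the benzene ring, C5-C8, C5-C4, C2-C7 and C7-C6, drawn single on the left, gain double-bond character, and C8-C2 and C4-C6 no longer stand as separate double bonds.

On the left-hand side, the changed group sits on C6, which is bonded directly to C7, an atom that loses a bond. C4 stands between C6 and C5, the other ring atom that loses a bond. On the right-hand side, the group is on C6 of the benzene ring, across the ring from C8, and carbon dioxide carries neither group.

Lower means more negative or less positive, and a lower member is named only where the two differ by more than 1.0 kcal/mol; the structures of reactants and products were optimised once, at B3LYP-D3(BJ)/def2-SVP, and both levels use them; either member's reaction energy is a difference between the separate, relaxed molecules of the two sides: right-hand side less left-hand side; the four reaction energies are electronic energies, computed for the gas phase.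

Taken at B3LYP-D3(BJ)/def2-SVP, the reaction energy is -48.2 kcal/mol in the trifluoromethyl member's case and -46.1 kcal/mol in the methylthio member's: the trifluoromethyl member is lower in reaction energy by 2.1 kcal/mol.

At B3LYP-D3(BJ)/def2-TZVP the trifluoromethyl member shows a reaction energy of -54.0 kcal/mol, the methylthio member one of -51.3 kcal/mol; the difference comes to 2.7 kcal/mol, and the lower value belongs to the trifluoromethyl member.

The difference, the methylthio member's reaction energy less the trifluoromethyl member's, is itself a reaction energy: that of a formal exchange, the methylthio member's reaction run forwards and the trifluoromethyl member's run backwards.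

From B3LYP-D3(BJ)/def2-SVP to B3LYP-D3(BJ)/def2-TZVP, -5.8 kcal/mol is the shift of the trifluoromethyl member's reaction energy and -5.2 kcal/mol that of the methylthio member's; with its sign, the difference is +2.1 kcal/mol before and +2.7 kcal/mol after the change, 0.6 kcal/mol apart.

In this class, where 329 pairs of 247 reactions are counted, this change of level shifts a reaction energy by 5.4 kcal/mol and the difference within a pair by 0.3 kcal/mol, median sizes; in eight pairs out of ten the difference changes by at most 0.5 kcal/mol; a lower member is named at B3LYP-D3(BJ)/def2-SVP in 250 pairs; at B3LYP-D3(BJ)/def2-TZVP that member stays lower in 231, gives way in none, and the call is too close in 19; this pair was itself counted for the class.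

If a further pair from the class is to be judged, no correction is applied: the difference at B3LYP-D3(BJ)/def2-SVP is taken over at B3LYP-D3(BJ)/def2-TZVP, and eight times out of ten that misses by 0.5 kcal/mol or less; of the 250 ranked pairs the ranking survives in 231; one reaction energy alone shifts by 5.4 kcal/mol in the median, at least double the 0.3 kcal/mol of a difference; the counts compare one setting with the other and give no verdict on either level.

In this pair the difference changes by 0.6 kcal/mol, outside the rule's 0.5 kcal/mol; and the trifluoromethyl member keeps the lower reaction energy from B3LYP-D3(BJ)/def2-SVP to B3LYP-D3(BJ)/def2-TZVP.

How often such an estimate holds was counted on some computed cases of the class; for further cases it may hold less often.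

With the geometries unchanged, a better level, ωB97M-V/def2-TZVP, gives reaction energies of -45.0 kcal/mol for the trifluoromethyl member and -42.4 kcal/mol for the methylthio member.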